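For the reaction drawn as `F[C@@H]1[C@@H](CO)O[C@H]([C@H](O)[C@H]1O)O[C@H]1[C@H]([CH:4]=[CH2:6])C2C(C(OCC=2)=O)=CO1.[C:8](#[N+:5][O-:9])C1CCCCC1>>[C:8]1(C2CCCCC2)[CH2:6][C@@H:4]([O:9][N:5]=1)[C@@H]1C2=CCOC(=O)C2=CO[C@H]1O[C@@H]1O[C@@H]([C@H]([C@@H]([C@H]1O)O)F)CO`, which bonds change, how long are the two new bonds at the saddle point, and what does the step cost?

Read left to right, the step is a cycloaddition of a nitrile oxide to a terminal alkene.

In the substrate, C4 and C6 are the two carbons of a vinyl group. C6 is the terminal methylene carbon, and C4 is attached to a saturated ring carbon. Elsewhere the substrate carries a lactone ring and a fluorinated sugar ring. In the cyclohexyl nitrile oxide, C8 carries the cyclohexyl ring and is triply bonded to N5, which is bonded to O9. N5 bears a positive formal charge and O9 a negative one. Two bonds form, C6-C8 and C4-O9. C6-C4 drops to a single bond, and C8-N5 is drawn as a double bond in the product. The product holds a new five-membered ring.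

The forecaster was shown the structures, the bonds that change, the method and what was asked, and no number. The forecaster reasoned that the vinyl group would react as an alkene without conjugation. It thought the ester group and the fluorinated sugar would act only through weak contacts. The forecaster expected C6-C8 to be the shorter new bond at the saddle point, since the terminal carbon should be open to approach and the nitrile oxide carbon should have the larger orbital coefficient. It thought the branched carbon beside C4 would push O9 slightly further out. It reasoned that the barrier would come from bending the nitrile oxide and partly pyramidalising the alkene. It expected contacts between the polar substrate and the nitrile oxide to be partly lost at the transition state, and it thought this would add to the barrier.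

Now the calculation.

Behind both geometries and energies stands the neural network potential OrbMol v2. The potential was fitted to ωB97M-V/def2-TZVPD. Geometries and energies both include a correction from a small network taught on similar steps at the potential's target DFT level.

Gas-phase electronic energy is meant, measured from the complex of both partners.

The step has a 19.6 kcal/mol barrier, and the blind guess of 15.0 kcal/mol for the barrier was 4.6 kcal/mol too low. It comes with a -41.6 kcal/mol reaction energy from the first minimum to the last. A single arrangement and conformer of the partners was followed, and a lower one may exist.

On the product side, the new bonds show C6-C8 of length 1.51 Å at the path's end and C4-O9 measuring 1.44 Å at the end of the path.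

The charges and the Wiberg bond orders stem from GFN2-xTB.

The saddle point carries a C6-C8 bond order of 0.27 in the transition state and a C4-O9 bond order of 0.20. The same structure has a C6-C4 bond order of 1.69, a C8-N5 bond order of 2.10 and an N5-O9 bond order of 1.35.

Its geometry has a C6-C8 length of 2.17 Å at the saddle point, and the guess of 2.23 Å for C6-C8 ended up 0.06 Å too long. For the carbon-oxygen bond, the structure has C4-O9 measuring 2.27 Å at the transition state, and the forecast of 2.40 Å for C4-O9 turned out 0.13 Å too long. The drawing leaves out a hydrogen bond from a hydroxyl hydrogen of the substrate to O9, present at the start.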